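`c1ccc([C:2]2=[C:7](C3CCC3)[C:4](=[O:6])[C:8](=[O:5])[O:3]2)cc1>>[O+:5]#[C-:8].c1ccc([C:2](=[O:3])[C:7](C2CCC2)=[C:4]=[O:6])cc1`

`CCC(=O)[C:7]1=[C:2](c2ccccc2)[O:3][C:8](=[O:5])[C:4]1=[O:6]>>CCC(=O)[C:7]([C:2](c1ccccc1)=[O:3])=[C:4]=[O:6].[C-:8]#[O+:5]`

The pair shown is made of two reactions of a single class: from left to right as drawn, a loss of carbon monoxide from a furan-2,3-dione to an alpha-oxoketene each time.

The cyclobutyl member and the propanoyl member share one core: a five-membered ring with two neighbouring carbonyl groups and a phenyl group on it. In each reaction this ring compound stands alone on the left-hand side. The right-hand side holds two molecules: carbon monoxide and an open-chain ketene that carries a benzoyl group. The labels run alike in both members, and the bond changes are the same. O3-C8 breaks and C8-C4 breaks. C8 and O5 make up the carbon monoxide, and C8-O5 rises to a triple bond. O3-C2 rises to a double bond, the ketone carbonyl of the benzoyl group. C4-C7 rises to a double bond, and C7-C2 drops to a single bond.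

The one group that is changed stands on C7: a cyclobutyl ring in the cyclobutyl member, and a propanoyl group, joined through its carbonyl carbon, in the propanoyl member. On the left-hand side C7 is a ring atom, doubly bonded to C2 and singly bonded to C4. On the right-hand side the group is still on C7, now the carbon between the ketene carbon C4 and the ketone carbon C2. On each side, then, the group sits directly on an atom whose own bonds change, next to C2 and C4, with C8 and O3 further off.

Two reaction energies within 1.0 kcal/mol of each other are too close to call; otherwise the more negative one is named as the lower; neither the kind of energy nor the level changes: each number is an electronic reaction energy at B3LYP-D3(BJ)/def2-SVP; reactants and products keep their gas-phase structures, and the solvent model is applied to these in a single-point calculation; both reaction energies are defined alike: the difference between the separate, relaxed molecules of the two sides, with the left-hand side subtracted.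

In the gas phase the cyclobutyl member shows a reaction energy of 24.0 kcal/mol, the propanoyl member one of 21.9 kcal/mol: the propanoyl member is lower in reaction energy by 2.1 kcal/mol.

For the reaction energy in a conductor-like polarizable continuum model of toluene the calculation returns 24.8 kcal/mol for the cyclobutyl member and 22.1 kcal/mol for the propanoyl member; the propanoyl member's reaction energy is the lower of the two, by 2.7 kcal/mol.

The difference, the propanoyl member's reaction energy less the cyclobutyl member's, is what a formal exchange would cost or give: the propanoyl member's reaction forwards together with the cyclobutyl member's backwards.

As the medium changes, the cyclobutyl member's reaction energy shifts by +0.8 kcal/mol, the propanoyl member's by +0.2 kcal/mol; the difference was -2.1 kcal/mol and becomes -2.7 kcal/mol: a change of 0.6 kcal/mol.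

Within the class (341 counted pairs from 235 reactions), a reaction energy shifts by 0.9 kcal/mol in the median, a difference by 0.2 kcal/mol (sizes only); eight in ten differences change by 0.5 kcal/mol at most; of 196 pairs with a lower member in the gas phase, that member is still the lower in the conductor-like model of toluene in 190, the other one in none, and the call is too close in 6; this pair is part of that count.

If the pair is a new one of this class, the difference in the gas phase serves as the estimate in the conductor-like model of toluene, to within 0.5 kcal/mol eight times out of ten; the lower member stays the lower in 190 of 196 pairs that can be ranked; single reaction energies are shifted at least twice as much, 0.9 kcal/mol against 0.2 kcal/mol in the median; the accuracy of the continuum model is not what these counts test.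

Held against that rule, this pair's difference changes by 0.6 kcal/mol, outside the rule's 0.5 kcal/mol; the propanoyl member stays the lower member, in the gas phase and in the conductor-like model of toluene.

How often such an estimate holds was counted on some computed cases of the class; for further cases it may hold less often.

On the same geometries the more reliable ωB97M-V/def2-TZVP gives gas-phase reaction energies of +15.9 kcal/mol for the cyclobutyl member and +11.0 kcal/mol for the propanoyl member.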